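`COC(=O)c1ccc([C@H:1]([CH:5]=[CH2:3])[S:6][C:2]#[N:4])cc1>>COC(=O)c1ccc(/[CH:1]=[CH:5]/[CH2:3][N:4]=[C:2]=[S:6])cc1`

`C1CCC([C@@H:1]([CH:5]=[CH2:3])[S:6][C:2]#[N:4])C1>>C1CCC(/[CH:1]=[CH:5]/[CH2:3][N:4]=[C:2]=[S:6])C1`

Each of the two reactions drawn here, read from left to right, is a [3,3]-sigmatropic rearrangement of an allylic cyanate or thiocyanate to an isocyanate or isothiocyanate.

One group differs between the two reactants: the group on C1. In the 4-(methoxycarbonyl)phenyl member, C1 carries a benzene ring with an ester group; in the cyclopentyl member, C1 carries a saturated five-membered carbon ring, joined through one of its ring carbons. The rest of each reactant is drawn alike. C1 also bears one hydrogen, a vinyl group made up of C5 and its terminal carbon C3, and the sulfur atom S6. S6 in turn carries the cyano group, C2 and N4. In both members the new bond N4-C3 forms and S6-C1 breaks. C1-C5 rises to a double bond, C5-C3 drops to a single bond, and C2-S6 rises to a double bond, while N4-C2, drawn triple in the reactant, is drawn double in the product. At the transition state the reacting atoms form a ring of six atoms: C1, C5, C3, N4, C2 and S6. The changed group is bonded directly to C1, an atom that loses a bond in this step. In the 4-(methoxycarbonyl)phenyl member the ester group stands para to the ring carbon bonded to C1. Each product has an isothiocyanate group, N4, C2 and S6, on the methylene carbon C3, and the changed group stays on C1, now an alkene carbon, with the double bond drawn trans.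

The level B3LYP-D3(BJ)/def2-SVP and the gas phase apply to every barrier here; no structure is optimised anew for the other kind of energy: geometries and harmonic frequencies are those of B3LYP-D3(BJ)/def2-SVP; two barriers that lie 1.0 kcal/mol or less apart count as too close to call; for either member a barrier is the height above the reactant at its lowest located minimum; to get the zero-point-corrected energy, the harmonic vibrations' zero-point energy is added to the electronic energy.

For the 4-(methoxycarbonyl)phenyl member the barrier in electronic energy is 12.1 kcal/mol, for the cyclopentyl member it is 16.3 kcal/mol; between the two lies a gap of 4.2 kcal/mol, the 4-(methoxycarbonyl)phenyl member being the lower.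

The 4-(methoxycarbonyl)phenyl member comes to a barrier of 12.0 kcal/mol in the zero-point-corrected energy, the cyclopentyl member to one of 16.0 kcal/mol: the 4-(methoxycarbonyl)phenyl member has the lower barrier, by 4.0 kcal/mol.

With the change of the kind of energy the 4-(methoxycarbonyl)phenyl member's barrier moves by -0.1 kcal/mol and the cyclopentyl member's by -0.3 kcal/mol; the gap, the cyclopentyl member's barrier less the 4-(methoxycarbonyl)phenyl member's, goes from +4.2 kcal/mol to +4.0 kcal/mol: a move of 0.2 kcal/mol.

Taking the counted pairs of the class together, 206 pairs of 148 reactions, barriers move by 1.1 kcal/mol in the median, gaps by 0.2 kcal/mol, each taken without its sign; in eight of ten pairs the gap moves by 0.3 kcal/mol at most; 141 of the pairs have a gap that is called in electronic energy: in the zero-point-corrected energy the order is kept in 138 of these, turned round in none and too close to call in 3; this pair is among those counted.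

Should a further pair of this class come up, carry the gap over from electronic energy to the zero-point-corrected energy unchanged and allow 0.3 kcal/mol, which covers eight cases of ten; the barriers themselves move at least twice as far: 1.1 kcal/mol in the median against 0.2 kcal/mol; these numbers leave aside how near the harmonic treatment comes to the truth.

Here the gap moves by 0.2 kcal/mol, which is within the allowance of 0.3 kcal/mol; the 4-(methoxycarbonyl)phenyl member has the lower barrier in electronic energy and in the zero-point-corrected energy alike: the order holds.

How often such an estimate holds was counted on some computed cases of the class; for further cases it may hold less often.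

On the same geometries the more reliable ωB97M-V/def2-TZVP gives electronic barriers of 22.8 kcal/mol for the 4-(methoxycarbonyl)phenyl member and 24.8 kcal/mol for the cyclopentyl member.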